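Which groups sit on or next to the reacting atoms of `COc1ccc([C:7]2=[CH:2][C@H:5](C)[S:6](=O)(=O)[CH2:1]2)cc1>>COc1ccc([C:7](/[CH:2]=[CH:5]/C)=[CH2:1])cc1.O=[S:6]=O`? C7 carries the aryl group, a benzene ring with a methoxy group para to the point of attachment. C7 is doubly bonded to C2, and C2 bears one hydrogen. C5 bears a methyl group and one hydrogen, and it is a stereocentre as drawn. C1 is a methylene carbon with two hydrogens. S6 holds two oxygens, each doubly bonded to it.

How are these atoms linked in the reactant `COc1ccc([C:7]2=[CH:2][C@H:5](C)[S:6](=O)(=O)[CH2:1]2)cc1`? Five atoms make up its ring: four carbons and one sulfur. The carbons run as a chain C1, C7, C2, C5, and both ends of that chain are bonded to S6. One end, C5, has the methyl group; the other end, C1, has hydrogens alone. Of the two inner carbons, C7 has the aryl group and C2 has a hydrogen.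

As drawn, from left to right, this step is a cheletropic loss of sulfur dioxide from a 3-sulfolene to a diene.

Which bonds change? Two bonds break: C5-S6 and C1-S6. Both of them end at S6, so this sulfur departs with its two oxygens as sulfur dioxide, `O=S=O`. The three remaining changes lie in the carbon chain. C5-C2 rises to a double bond. C7-C1 rises to a double bond. C2-C7 drops to a single bond. No hydrogen changes its atom in this step, and no new bond joins two atoms that were unbonded in the reactant.

What is left of the ring? The carbon chain stays whole and is now open at both ends, as the diene `COc1ccc([C:7](/[CH:2]=[CH:5]/C)=[CH2:1])cc1`. Its two double bonds are C7-C1 and C5-C2, joined through the single bond C2-C7.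

Where do the groups end up? C7 keeps the aryl group and is an inner carbon of the diene. C1 is a methylene end with its two hydrogens. C2 keeps its hydrogen. C5 keeps the methyl group and its hydrogen, and it is a stereocentre no longer. As drawn, C7 and the methyl group stand trans across the double bond between C2 and C5.

How far a bond has come means the share that it has made of its change in Wiberg bond order between the path's two ends; energies are electronic, at B3LYP-D3(BJ)/def2-SVP, in the gas phase, counted from the minimum at the reactant end of the path. The step has a barrier of 19.6 kcal/mol and a reaction energy of +2.1 kcal/mol. At the saddle point C5-S6 measures 2.48 Å (bond order 0.27) and C1-S6 measures 2.07 Å (bond order 0.51).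

On the mean the two breaking bonds have come 50% of their way at the saddle point; the 408 steps of its class computed alike show a median of 54%, eight of ten between 50% and 58%: this step lies at the lower edge of that span, within a point of its end. Up to a reaction energy of +1.1 kcal/mol, their median, these steps make up the half with the lower reaction energies, with saddle points at a median of 54%; the other half at 55%: within a point of each other: in this class the two halves do not part; this step is of the half with the higher reaction energies. Three classes, computed alike and ordered by their median reaction energies, each with that median and, behind it, the median of how far the bonds have come at its saddle points: 405 steps of the kind a 1,3-dipolar cycloaddition of a sulfine (a thiocarbonyl oxide) to an alkyne: -57.5 kcal/mol, 30%; 434 steps of the kind a 1,3-dipolar cycloaddition of an azide to an alkene: -21.0 kcal/mol, 35%; this step's own class, 408 steps: +1.1 kcal/mol, 54%. On a next step of this step's class allow for 4 points to either side of the class's median: eight of ten or more of its steps lie within that. With the geometries unchanged, a better level, ωB97M-V/def2-TZVP, gives this step a barrier of 32.5 kcal/mol and a reaction energy of +14.4 kcal/mol. At ωB97M-V/def2-TZVP the median reaction energy for this step's class would be about +14 kcal/mol in place of +1.1 kcal/mol. At ωB97M-V/def2-TZVP the median reaction energy for the 1,3-dipolar cycloaddition of a sulfine to an alkyne would be about -50 kcal/mol in place of -57.5 kcal/mol.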